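`C/[CH:6]=[CH:1]/[CH2:7][SiH3:8]>>C[C@H:6]([CH:1]=[CH2:7])[SiH3:8]`

`FC(F)(F)c1ccc(/[CH:6]=[CH:1]/[CH2:7][SiH3:8])cc1>>FC(F)(F)c1ccc([C@@H:6]([CH:1]=[CH2:7])[SiH3:8])cc1`

One class holds both reactions shown: taken from left to right as drawn, either one is a 1,3-silyl shift of an allylsilane.

The single change between the two members is the group on C6: a methyl group in the methyl member, a 4-(trifluoromethyl)phenyl group in the 4-(trifluoromethyl)phenyl member. On the left-hand side of each reaction stands an open-chain allylsilane: C6 and C1 are joined by a double bond, drawn trans, and the silyl group, with its silicon as Si8, sits on the methylene carbon C7, which is bonded to C1. On the right-hand side stands an isomer of that molecule: C1 and C7 form a vinyl group with C7 as its methylene end, and C6 carries Si8, the changed group, a hydrogen and that vinyl group. C6 is a stereocentre there. The same bonds change in both members. The right-hand side has the new bond Si8-C6, and Si8-C7 is lost. C7-C1 rises to a double bond, and C1-C6 drops to a single bond. The changed group stands on C6 on both sides, directly on an atom whose bonds change. In the 4-(trifluoromethyl)phenyl member a ring carbon is bonded to C6, and the trifluoromethyl group stands at the para position of that ring.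

Gas phase and electronic energy are common to the four reaction energies; reactants and products keep the structures optimised at B3LYP-D3(BJ)/def2-SVP, at whichever level their energy is computed; right-hand side less left-hand side, taken between the reactant and the product, each at its lowest located minimum: that is either member's reaction energy; lower means further towards the negative; at 1.0 kcal/mol or less apart, two reaction energies are too close to call. The methyl member has a reaction energy of 2.9 kcal/mol at M06-2X/def2-TZVP, the 4-(trifluoromethyl)phenyl member one of 5.1 kcal/mol; the methyl member's reaction energy is the lower of the two, by 2.2 kcal/mol. Taken at ωB97M-V/def2-TZVP, the reaction energy is 3.0 kcal/mol in the methyl member's case and 4.5 kcal/mol in the 4-(trifluoromethyl)phenyl member's; the methyl member's reaction energy is the lower of the two, by 1.5 kcal/mol. On paper, the 4-(trifluoromethyl)phenyl member's reaction forwards and the methyl member's backwards add up to an exchange, whose energy is the 4-(trifluoromethyl)phenyl member's reaction energy less the methyl member's. On going from M06-2X/def2-TZVP to ωB97M-V/def2-TZVP the reaction energy of the methyl member shifts by +0.1 kcal/mol, the one of the 4-(trifluoromethyl)phenyl member by -0.6 kcal/mol; that takes the difference from +2.2 kcal/mol to +1.5 kcal/mol: a change of 0.7 kcal/mol. For this class the count runs over 245 pairs, which draw on 186 reactions: this change of level shifts a reaction energy by 0.5 kcal/mol and the difference within a pair by 0.2 kcal/mol, median sizes; in eight pairs out of ten the difference changes by at most 0.6 kcal/mol; of 123 pairs with a lower member at M06-2X/def2-TZVP, that member is still the lower at ωB97M-V/def2-TZVP in 99, the other one in none, and the call is too close in 24; that count includes this pair. On a further pair from this class, the difference at ωB97M-V/def2-TZVP can be put equal to the one at M06-2X/def2-TZVP, a rule that is off by 0.6 kcal/mol or less eight times out of ten; the ranking is kept in 99 of 123 ranked pairs; single reaction energies are shifted at least twice as much, 0.5 kcal/mol against 0.2 kcal/mol in the median; whether either level is right in itself, these counts do not say. Held against that rule, this pair's difference changes by 0.7 kcal/mol, outside the rule's 0.6 kcal/mol; and the methyl member keeps the lower reaction energy from M06-2X/def2-TZVP to ωB97M-V/def2-TZVP.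

How often such an estimate holds was counted on some computed cases of the class; for further cases it may hold less often.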